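Start with what sits on the atoms that react. The chloroketene `O=[C:6]=[CH:5]Cl` carries one chlorine and one hydrogen on its terminal carbon C5. C5 is double-bonded to the central carbon C6, and C6 also holds the ketene oxygen by a double bond. The aldehyde `C1COC(C[CH:1]=[O:8])O1` has a hydrogen on its carbonyl carbon C1, and O8 is its carbonyl oxygen. Next to the carbonyl stands a methylene group. That methylene leads to a five-membered ring holding two oxygen atoms, and this ring takes no part in the bond changes.

Put the two molecules together and the reaction reads `O=[C:6]=[CH:5]Cl.C1COC(C[CH:1]=[O:8])O1>>O=[C:6]1[C@@H:5](Cl)[C@H:1](CC2OCCO2)[O:8]1`. C5-C1 forms as one new bond and C6-O8 forms as the other. C5-C6 drops to a single bond, and C1-O8 drops to a single bond. The product is a lactone with a four-membered ring. Chlorine stays on C5, and the side chain stays on C1.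

The fork lies in how those two groups end up on the new ring. Both paths make the same bonds, and each goes by the name of its product: the trans lactone `O=[C:6]1[O:8][C@@H:1](CC2OCCO2)[C@@H:5]1Cl` and the cis lactone `O=[C:6]1[O:8][C@@H:1](CC2OCCO2)[C@H:5]1Cl`. The drawn products differ in the arrangement at C5, and C1 is the same in both.

The forecaster pictured the aldehyde approaching crosswise to the ketene. It reasoned that the side chain would lie over the ketene and keep the aldehyde's pi system overlapping with C6. Closing the ring from that arrangement should put the side chain and the chlorine on the same side of the lactone, which should give the cis product. The forecaster argued that the trans path would force the chain to swing away from the chlorine and lose that overlap. The forecaster judged that chlorine would cost the cis path little and that its lone pairs would attract the positive character developing on C1. The forecaster expected that the cis lactone path would have the lower barrier by a moderate margin.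

For the energies, barriers are counted from the separated molecules; unless something else is named they are given in electronic energy, in the gas phase, at ωB97M-V/def2-TZVP//B3LYP-D3(BJ)/def2-SVP. The blind forecast that the cis lactone path would have the lower barrier does not hold: the barrier in electronic energy above the separated molecules at ωB97M-V/def2-TZVP//B3LYP-D3(BJ)/def2-SVP in the gas phase on the trans lactone path, 15.3 kcal/mol, is lower than that on the cis lactone path, 18.5 kcal/mol. On the margin, the blind forecast of 1.5 kcal/mol for the gap by which the cis lactone path would lie below the other, both barriers taken in electronic energy above the separated molecules at ωB97M-V/def2-TZVP//B3LYP-D3(BJ)/def2-SVP in the gas phase, came out 4.7 kcal/mol too large. In the calculation, the barrier in electronic energy above the separated molecules at ωB97M-V/def2-TZVP//B3LYP-D3(BJ)/def2-SVP in the gas phase of the cis lactone path lies 3.2 kcal/mol above that of the trans lactone path, and the trans lactone path is favoured over the cis lactone path, of the paths computed.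

Next come the two transition states. To follow the four changing bonds, C5-C1, C6-O8, C5-C6 and C1-O8, we use bond orders: the bond orders are of Wiberg's kind, in the IAO basis, at B3LYP-D3(BJ)/def2-SVP. How far along are they at each saddle point? The transition state is early in both paths. Set side by side, the two paths are about the same in the mean share of their change in bond order that the two forming bonds have made, the share of its change in bond order that C5-C1 has made, the share of its change in bond order that C6-O8 has made and the synchronicity, all at the transition state.

Now the two lactones themselves. How much energy do they hold against the starting pair of molecules? The reaction energy in electronic energy between the separate, relaxed molecules of the two sides at ωB97M-V/def2-TZVP//B3LYP-D3(BJ)/def2-SVP in the gas phase on the cis lactone path, -38.4 kcal/mol, is higher than that on the trans lactone path, -41.1 kcal/mol.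

A second pair of barriers closes the account: the barrier in electronic energy above the separated molecules at B3LYP-D3(BJ)/def2-SVP in the gas phase on the trans lactone path, 9.9 kcal/mol, is lower than that on the cis lactone path, 13.3 kcal/mol.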